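Take the reaction as drawn, `C/C=C/[S:5]C.C[C:1](=[O:4])[O:7][OH:6]>>C/C=C/[S@:5](C)=[O:6].C[C:1]([OH:4])=[O:7]`, and look first at which groups sit on the reacting atoms. On the left, S5 carries a methyl group and a propenyl group, and it has no bond to oxygen. Its partner is a peroxy acid: C1 carries a methyl group, a double bond to O4 and a single bond to O7. O7 is joined to O6, and O6 carries the hydrogen H6. What are the neighbours of O6, then? Just two, O7 and H6, and both of those bonds are drawn as single bonds.

Now read the right-hand side. Where has O6 gone? It stands on S5, drawn with a double bond, so the sulfur now bears three different groups, methyl, propenyl and oxygen, and is drawn with a defined configuration. What is left of the peroxy acid? A carboxylic acid: C1 keeps its methyl group, O7 is now the doubly bonded oxygen, and O4 carries the former H6. The oxygen count is easy to check: three on the peroxy acid, two on the carboxylic acid, one on the sulfoxide.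

How many bonds change? Two new bonds appear, S5-O6 and H6-O4, and two are lost, O6-H6 and O6-O7. On top of those, O7-C1 rises to a double bond and C1-O4 drops to a single bond. Does the propenyl group take part? As drawn, it does not: its carbon-carbon double bond stands trans on both sides, and none of its bonds is on the list of changes. All six changes belong to the same step, which passes one saddle point.

How high is that saddle point? Each number in a solvent rests on single points at the gas-phase geometries, in electronic energy at B3LYP-D3(BJ)/def2-SVP, and is set against the gas phase; the barrier is counted from the complex of the two partners; up to 0.5 kcal/mol counts as about the same. The calculation gives a barrier of 16.3 kcal/mol in the gas phase. In acetonitrile the conductor-like model lowers the barrier by 5.9 kcal/mol and SMD lowers it by 3.7 kcal/mol. In toluene the conductor-like model lowers the barrier by 3.1 kcal/mol and SMD lowers it by 1.8 kcal/mol. Acetonitrile leaves the barrier 2.8 kcal/mol below where toluene leaves it, both in the conductor-like model. By charge is meant the IAO charge. The named atoms are S5, C1, H6 and the oxygens O4, O6 and O7, and at them S5-O6 and H6-O4 form, O6-H6 and O6-O7 break, O7-C1 rises to a double bond and C1-O4 drops to a single bond. At the transition state the named atoms bear 0.75 e more charge, signs aside, than at the reactant end of the path. Take 100 steps computed alike whose named atoms bear over 0.10 e more charge, signs aside, at the transition state: acetonitrile in the conductor-like model lowers the barrier in 73 of them, leaves it about the same in 20 and raises it in 7; this step is among the 73 with the lower barrier; in SMD acetonitrile lowers this step's barrier.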